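What happens, bond by bond, when this bridged compound loses carbon dioxide?

Let us begin with the drawing, and then walk along the path: `COC(=O)[C@:6]12[C@@H](C)[C@H](OC)[C@H:1]([CH:7]=[CH:4]1)[O:9][C:2]2=O>>COC(=O)[C:6]1=[CH:4][CH:7]=[CH:1][C@@H](OC)[C@@H]1C.O=[C:2]=[O:9]`. C6 and C1 are the two bridgehead atoms. C6 carries the methyl ester group, and the carbon next to it in the saturated bridge carries a methyl group. C1 carries a single hydrogen, and the carbon next to it in that bridge carries a methoxy group. Besides that bridge, C6 and C1 are joined through C4 and C7, which share a double bond, and through C2 and O9, where C2 also bears a carbonyl oxygen. Three bridges of two atoms each span the molecule, and any two of them close a ring of six atoms.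

The step drawn here, read from left to right, is a retro-Diels-Alder loss of carbon dioxide from the bicyclic adduct of a 2-pyrone and an alkene.

Reading the two sides against each other, C6-C2 breaks and C1-O9 breaks, so C2 leaves with both its oxygens as carbon dioxide. On the ring that stays, C6-C4 rises to a double bond, C7-C1 rises to a double bond, and C4-C7 drops to a single bond, while O9-C2 rises to a double bond in the departing molecule. The methyl ester, methyl and methoxy groups all stay on that ring.

Two conventions before we follow the atoms. The level is B3LYP-D3(BJ)/def2-SVP in the gas phase and the energies are given in electronic energy, unless something else is named; a barrier is counted from the minimum at the reactant end of the path. The bond orders are of Wiberg's kind, in the IAO basis.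

Take the two breaking bonds, C6-C2 and C1-O9: at 25% of the stretch of the path in which the bonds change the electronic energy at B3LYP-D3(BJ)/def2-SVP in the gas phase is 21.3 kcal/mol above the minimum at the reactant end of the path, with C6-C2 at 1.61 Å (bond order 0.82), C1-O9 at 1.89 Å (0.62). Do those two bonds change together, or one after the other? Along the path C1-O9 changes before C6-C2. C1-O9 reaches half of its change at 38% of the stretch of the path in which the bonds change, and C6-C2 reaches half of its change at 57% of that stretch.

Where does the transition state lie? The transition state comes at 50% of that stretch. The climb to it comes out as a 29.3 kcal/mol barrier in electronic energy above the minimum at the reactant end of the path at B3LYP-D3(BJ)/def2-SVP in the gas phase. Beside it stands a 36.5 kcal/mol barrier in electronic energy above the minimum at the reactant end of the path at ωB97M-V/def2-TZVP//B3LYP-D3(BJ)/def2-SVP in the gas phase. How far have the bond changes come there? Judged by how far the bond changes have come at the transition state, 54% on average (under 40% early, over 60% late), the transition state is central; the per cent of the stretch says where it lies on the way, which is another measure. And which of C6-C2 and C1-O9 is further along at that saddle point? At the transition state, C1-O9 is further along than C6-C2. The transition state has the s-trans shape: the non-reacting carbonyl group on C6 has its oxygen on the side of its bond to C6 away from the forming double bond C6-C4. The path has a single stage.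

Then look at C6-C2 and C1-O9 once more: at 95% of the stretch of the path in which the bonds change the electronic energy at B3LYP-D3(BJ)/def2-SVP in the gas phase is 9.8 kcal/mol above the minimum at the reactant end of the path, with C6-C2 at 2.36 Å (bond order 0.09), C1-O9 at 2.42 Å (0.03). The point at 95% of that stretch is not the path's end: its energy stands 23.1 kcal/mol above the minimum at the product end of the path. The step as drawn has a -13.3 kcal/mol reaction energy in electronic energy between the minima at the two ends of the path at B3LYP-D3(BJ)/def2-SVP in the gas phase.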